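`C[CH:8]=[N+:6]=[N-:3].CC(C)(C)OC[C:5]#[CH:7]`

I have to make two bonds, C8-C5 and N3-C7, in this step: `C[CH:8]=[N+:6]=[N-:3].CC(C)(C)OC[C:5]#[CH:7]>>CC(C)(C)OC[C:5]1=[CH:7][N:3]=[N:6][C@H:8]1C`. No atom leaves. Every heavy atom on the left is still there on the right. The step drawn here, read from left to right, is a 1,3-dipolar cycloaddition of a diazo compound to an alkyne.

I take the left side. In `C[CH:8]=[N+:6]=[N-:3]` the chain runs C8, N6, N3. C8 carries a methyl group and one hydrogen. N6 has the formal plus charge and N3 the formal minus charge. In `CC(C)(C)OC[C:5]#[CH:7]` the triple bond joins C5 and C7. C7 carries a hydrogen. C5 carries the tert-butoxymethyl group.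

Now the right side. In `CC(C)(C)OC[C:5]1=[CH:7][N:3]=[N:6][C@H:8]1C` C8 is bound to C5 and N3 is bound to C7, so a ring of five atoms stands there: C5, C7, N3, N6, C8. C7 sits between C5 and N3. C8 sits between C5 and N6. N3 and N6 are neighbours in the ring. The methyl group stays on C8. The tert-butoxymethyl group stays on C5. C7 keeps its hydrogen. The formal charges are gone. C8-N6 drops to a single bond. C5-C7 drops to a double bond. C8 is now a stereocentre, drawn with one defined configuration.

That is all the drawing gives me. The rest has to come from the path, and I settle my terms for it. Energies are given in electronic energy at B3LYP-D3(BJ)/def2-SVP in the gas phase and a barrier is counted from the complex of the two partners, unless something else is named. The bond orders are of Wiberg's kind, in the IAO basis. The path has a single stage.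

Where does the transition state lie? The transition state is reached at 31% of the stretch of the path in which the bonds change. The atoms to watch there are C8 and C5, and N3 and C7: at 31% of the stretch of the path in which the bonds change, the electronic energy at B3LYP-D3(BJ)/def2-SVP in the gas phase is 16.1 kcal/mol above the complex of the two partners, with C8-C5 at 2.28 Å (bond order 0.29), N3-C7 at 2.32 Å (0.26).

How high is that barrier? The calculation gives a barrier of 16.1 kcal/mol at B3LYP-D3(BJ)/def2-SVP in the gas phase, in electronic energy, above the complex of the two partners. Beside it stands a barrier of 18.0 kcal/mol at ωB97M-V/def2-TZVP//B3LYP-D3(BJ)/def2-SVP in the gas phase, in electronic energy, above the complex of the two partners.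

Is the transition state early or late? At the transition state the two forming bonds stand, on average, at 26% of their change in bond order; under 40% counts as early and over 60% as late, so it is early; the per cent of the stretch measures something else, the place on the way.

I turn to C8 and C5, and to N3 and C7, again, and at 77% of the stretch of the path in which the bonds change, the electronic energy at B3LYP-D3(BJ)/def2-SVP in the gas phase is 20.2 kcal/mol below the complex of the two partners, with C8-C5 at 1.71 Å (bond order 0.88), N3-C7 at 1.86 Å (0.80).

At 77% of that stretch the path is not yet at its end: the energy there lies 31.5 kcal/mol above the minimum at the product end of the path. The step has a reaction energy of -51.7 kcal/mol at B3LYP-D3(BJ)/def2-SVP in the gas phase, in electronic energy, between the minima at the two ends of the path.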